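`Cl[C:7]1=[CH:1]C[CH:2]=[CH:8]1.FC(F)(F)[CH:9]=[O:5]`

Before any number is believed, look at the ring in which the bonds change. At the saddle point the reacting atoms C2, C9, O5, C1, C7 and C8 form a ring of six, in the exo arrangement. The partners are the chlorinated cyclic diene `Cl[C:7]1=[CH:1]C[CH:2]=[CH:8]1` and the aldehyde with the trifluoromethyl group, `FC(F)(F)[CH:9]=[O:5]`. Two bonds form: C2-C9 is a new bond between carbons, and C1-O5 is a new bond from carbon to the carbonyl oxygen. C9-O5 drops to a single bond. In the diene, C2-C8 drops to a single bond and so does C7-C1, while C8-C7 rises to a double bond. The chlorine stays on C7. What results is the bicyclic ether `FC(F)(F)[C@H:9]1[C@H:2]2C[C@H:1]([C:7](Cl)=[CH:8]2)[O:5]1`.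

So much can be read from the drawings. What has to be known next? How high is the saddle point, and by whose reckoning? A barrier means nothing until its convention is fixed: what follows is electronic energy at B3LYP-D3(BJ)/def2-SVP in the gas phase wherever nothing else is named, with each barrier counted from the separated molecules. The saddle point and the minima on both sides were optimised at B3LYP-D3(BJ)/def2-SVP, and every other level named below is a single point on those geometries.

What does the geometry's own level say of the climb? The calculation finds a barrier of 9.5 kcal/mol in electronic energy above the separated molecules at B3LYP-D3(BJ)/def2-SVP in the gas phase. And what is returned once the product has formed? Here the computed answer is a reaction energy in electronic energy between the separate, relaxed molecules of the two sides at B3LYP-D3(BJ)/def2-SVP in the gas phase that comes to -19.1 kcal/mol.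

How does the number look at another level? With PBE0-D3(BJ)/def2-TZVP the same step has a barrier of 10.5 kcal/mol in electronic energy above the separated molecules at PBE0-D3(BJ)/def2-TZVP//B3LYP-D3(BJ)/def2-SVP in the gas phase. Its counterpart for the whole step is a reaction energy in electronic energy between the separate, relaxed molecules of the two sides at PBE0-D3(BJ)/def2-TZVP//B3LYP-D3(BJ)/def2-SVP in the gas phase that comes to -22.1 kcal/mol.

One level remains to be asked. With ωB97X-D/def2-SVP the single points yield a barrier of 12.5 kcal/mol in electronic energy above the separated molecules at ωB97X-D/def2-SVP//B3LYP-D3(BJ)/def2-SVP in the gas phase. For reactants against product they yield a reaction energy in electronic energy between the separate, relaxed molecules of the two sides at ωB97X-D/def2-SVP//B3LYP-D3(BJ)/def2-SVP in the gas phase that comes to -23.7 kcal/mol. How large is the shift in the barrier against the geometry's own level? As computed, set against B3LYP-D3(BJ)/def2-SVP, ωB97X-D/def2-SVP//B3LYP-D3(BJ)/def2-SVP raises the barrier, counted from the separated molecules, by 3.1 kcal/mol, both in electronic energy in the gas phase.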